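`[CH2:10]([n:7]1c2c([n:4][c:9]1-[c:8]1[c:6]([F:2])ccc(F)[cH:11]1)cc(C)cc2)[c:1]1cc(OC)c(c(OC)c1)OC`

A benzimidazole core, a five-membered ring with two nitrogens fused to a benzene ring, is the centre of this molecule. Its fused benzene ring carries a methyl group. C9 lies between N4 and N7 in the five-membered ring and is bonded to C8 of a benzene ring bearing two fluorines, one on C6 and the other on the carbon next to C11. N7 is bonded to the methylene carbon C10, which links it to C1 of a third benzene ring, and that ring has methoxy groups on three adjacent carbons at its far side. `[CH2:10]([n:7]1c2c([n:4][c:9]1-[c:8]1[c:6]([F:2])ccc(F)[cH:11]1)cc(C)cc2)[c:1]1cc(OC)c(c(OC)c1)OC` The bond C9-C8 is the part that turns. The motion is a rotation about the bond linking two aromatic rings, by way of the flat form. Around C9-C8, C6 bears a fluorine, C11 bears a hydrogen, N7 bears a methylene carbon and N4 is bare. The neural network potential OrbMol v2 yielded both energies and geometries. The drawing leaves several questions open. How far apart do the ring planes stand at each point of the path? Which edge of one ring meets which edge of the other during the passage? Which contacts tighten on each edge? Does the group on N7 stay still? What does the passage cost in energy? The angle between the two ring planes is about 65° in the first minimum, 0° at the saddle and about 60° in the second minimum. C9-C8 is 1.48 Å at all three points. At the saddle point N7 faces C11 and N4 faces C6. At the transition state the dihedral angle N7-C9-C8-C6 comes to 180°. On the edge where N7 faces C11, the closest contact at the transition state is H10···H11 at 1.92 Å. Where N4 passes C6, N4···F2 closes to 2.61 Å at the saddle. The angle N4-C9-C8 runs from 126° in the first minimum to 122° at the transition state and to 125° in the second minimum. The potential imitates ωB97M-V in def2-TZVPD. The group joined through C10-N7 turns as well. The dihedral angle C1-C10-N7-C9 measures 64° in the transition state. Gas-phase electronic energy is meant, measured from the first minimum. The passage from the first minimum has a barrier of 7.5 kcal/mol. The path began from a single initial conformer. The same profile carries a barrier of 6.0 kcal/mol for the way back, and the step ends 1.5 kcal/mol above its start. Only this passage was computed, not the one that brings N7 past C6.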